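A: The forecaster saw the structures, the bonds that change, the level and the medium. It saw no number of the calculation.

B: Show me what it saw.

A: The step as drawn is `[c:8]1([O-:2])nc([nH]n1)-c1nc2ccccc2o1.c1cc(F)ccc1[CH2:6][Br:3]>>c1cc2c(cc1)oc(n2)-c1n[c:8](n[nH]1)[O:2][CH2:6]c1ccc(F)cc1.[Br-:3]`. The change drawn is an SN2 attack on an alkyl halide by an aryloxide.

B: Read the structures for me.

A: The substrate carries O2 as an anion on C8 of a five-membered ring with three nitrogen atoms. The fluorobenzyl bromide carries Br3 on the methylene carbon C6. O2-C6 forms and C6-Br3 breaks.

B: What did the forecaster make of the anion?

A: It reasoned that the negative charge would be spread over O2, C8 and the ring nitrogens. It also reasoned that the electron-poor fused substituent would draw that charge further away. The forecaster concluded that a soft, weakly basic oxygen anion should raise the barrier.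

B: What did it set against that?

A: The forecaster argued that the benzylic position should lower the barrier, since the ring would stabilize the transition state. It expected the para fluorine to change little.

B: And the contact between the partners?

A: The forecaster assumed that the two partners would be well bound to each other. It expected part of that binding to be given up for a collinear approach, and it thought this would add to the barrier. The forecaster weighed these pulls and guessed one value for the barrier.

B: And the lengths?

A: The forecaster reasoned that a delocalized anion would not push the transition state very early. It expected both partial bonds to be fairly long at a benzylic carbon, and it guessed one length for each.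

B: Now the calculation. What stands behind its numbers?

A: The source of the energies and structures is OrbMol v2 (a neural network potential). For the energies, the measure is gas-phase electronic energy, from the complex of both partners, unless said otherwise.

B: How high is the step?

A: The calculation finds an 11.9 kcal/mol barrier. The blind forecast of 14.0 kcal/mol for the barrier lies 2.1 kcal/mol over the calculated value. One initial conformer lies behind the barrier.

B: What does the saddle point look like around C6?

A: GFN2-xTB provided both the charges and the Wiberg bond orders. The optimised structure shows an angle O2-C6-Br3 of 165° at the saddle point. The substrate has given up charge at the saddle point, and the fluorobenzyl bromide has taken up charge at the saddle point.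

B: And the bonds at O2?

A: The forming and breaking bonds carry a bond order of 0.26 for O2-C6 at the saddle and a bond order of 0.49 for C6-Br3. Beside them stands a bond order of 1.36 for O2-C8.

B: Give me the distances, forming bond first.

A: The forming bond shows O2-C6 measuring 1.45 Å at the product end and an O2-C6 distance of 2.09 Å in the transition state. The guess of 2.02 Å for O2-C6 is 0.07 Å shorter than the calculated value.

B: And the breaking bond?

A: Here the computed structures give a C6-Br3 separation of 1.98 Å at the reactant end and a C6-Br3 distance of 2.47 Å at the transition state. The forecast of 2.35 Å for C6-Br3 is 0.12 Å shorter than the calculated value. The potential approximates ωB97M-V with def2-TZVPD.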